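`Br[c:3]1[n:10][n:5][cH:8][n:9][n:11]1.[CH:2]#[CH:1]>>Br[C@@:3]12[N:10]=[N:5][C@@H:8]([N:9]=[N:11]1)[CH:1]=[CH:2]2`

`Br[c:3]1[n:10][n:5][cH:8][n:9][n:11]1.CO[C:1]#[CH:2]>>CO[C:1]1=[CH:2][C@:3]2(Br)[N:10]=[N:5][C@H:8]1[N:9]=[N:11]2`

Taken from left to right as drawn, each of the two reactions is a Diels-Alder reaction of an azine with an alkyne.

The single change between the two structures is the group on C1: the hydrogen member has a hydrogen atom there, the methoxy member a methoxy group. On the left-hand side of each reaction stand two separate molecules: a six-membered ring of C3, N10, N5, C8, N9 and N11, with bromine on C3 and hydrogen on C8, and an alkyne whose triple bond joins C1 and C2. On the right-hand side stands one bicyclic molecule. In both members two bonds form, C3-C2 and C8-C1, and no connection between atoms is lost. C3 and C8 are now joined by three bridges of two atoms each, N10-N5, N11-N9 and C2-C1. On this side C3-N10, C3-N11, C8-N5 and C8-N9 are drawn as single bonds, N10-N5 and N11-N9 as double bonds, and C2-C1 as a double bond in place of the triple bond. The changed group sits directly on an atom whose bonds change, on both sides: on the left-hand side on C1 of the alkyne, on the right-hand side on C1 of the new C8-C1 bond.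

One definition serves both members: right-hand side less left-hand side, taken between the separate, relaxed molecules of the two sides; which member has the lower, that is the more negative, reaction energy is said only for differences above 1.0 kcal/mol; the level B3LYP-D3(BJ)/def2-SVP and electronic energy are common to the four reaction energies; reactants and products keep their gas-phase structures, and the solvent model is applied to these in a single-point calculation.

The hydrogen member's reaction energy in the gas phase amounts to -41.7 kcal/mol, the methoxy member's to -48.3 kcal/mol, so that the methoxy member lies 6.6 kcal/mol lower.

In a conductor-like polarizable continuum model of acetonitrile the hydrogen member shows a reaction energy of -38.4 kcal/mol, the methoxy member one of -45.1 kcal/mol; the methoxy member's reaction energy is the lower of the two, by 6.7 kcal/mol.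

The difference, the methoxy member's reaction energy less the hydrogen member's, is itself a reaction energy: that of a formal exchange, the methoxy member's reaction run forwards and the hydrogen member's run backwards.

The step from the gas phase to the conductor-like model of acetonitrile changes the reaction energy of the hydrogen member by +3.3 kcal/mol and that of the methoxy member by +3.2 kcal/mol; that takes the difference from -6.6 kcal/mol to -6.7 kcal/mol: a change of 0.1 kcal/mol.

Within the class (100 counted pairs from 84 reactions), one reaction energy shifts by 3.2 kcal/mol and a pair's difference by 0.4 kcal/mol (median sizes); in eight pairs out of ten the difference changes by 0.7 kcal/mol at most; 82 pairs can be ranked in the gas phase, and in the conductor-like model of acetonitrile the ranking is unchanged in 74, reversed in none and lost, as too close, in 8; the pairs counted for the class include this pair.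

If a pair is a new one of this class, the difference in the conductor-like model of acetonitrile can be put equal to the one in the gas phase, a rule that is off by 0.7 kcal/mol or less eight times out of ten; the lower member stays the lower in 74 of 82 pairs that can be ranked; for a single reaction energy the median shift is 3.2 kcal/mol: at least twice a difference's 0.4 kcal/mol; whether the continuum model is right in itself, these counts do not say.

Held against that rule, this pair's difference changes by 0.1 kcal/mol, within the rule's 0.7 kcal/mol; the ranking is the same both times: the methoxy member lies lower in the gas phase and in the conductor-like model of acetonitrile.

How often such an estimate holds was counted on some computed cases of the class; for further cases it may hold less often.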